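We start at the board with the drawing, `CCC[C:2]([CH:7]=[CH2:5])=[CH2:9].FC(F)[CH:3]=[O:1]>>CCC[C:2]1=[CH:7][CH2:5][C@@H:3](C(F)F)[O:1][CH2:9]1`. The diene `[CH2:5]=[CH:7][C:2](=[CH2:9])CCC` carries a propyl group on C2, and the aldehyde `[O:1]=[CH:3]C(F)F` carries a difluoromethyl group on C3. Beside them we write the second diene, `[CH2:5]=[CH:7][C:2](=[CH2:9])C`, with a methyl group on that same carbon; everything else in the drawing stays as it is. Two bonds form, C5-C3 and C9-O1. C3-O1, C2-C9 and C5-C7 each drop to a single bond, and C7-C2 rises to a double bond. The product is the six-membered ring `CCCC1=CC[C@@H](C(F)F)OC1`.

Now let us place the change. C2 takes on no new partner of its own. It stands next to C9, the carbon that gains the bond to O1, and two bonds away from C5, the carbon that gains the bond to C3. The difluoromethyl group sits directly on C3 in both members.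

So we have some questions on the board. What does swapping methyl for propyl do to the barrier? What happens to the new bond next to the varied carbon, and what happens to the one at the other end of the diene? Where does each path end?

We need energies for the first of these. What follows is electronic energy at ωB97M-V/def2-TZVP on geometries from B3LYP-D3(BJ)/def2-SVP in the gas phase, with each barrier counted from the separated molecules, wherever nothing else is named. In the calculation, going from the methyl member to the propyl member lowers the barrier in electronic energy above the separated molecules at ωB97M-V/def2-TZVP//B3LYP-D3(BJ)/def2-SVP in the gas phase by 2.1 kcal/mol, from 21.3 kcal/mol to 19.2 kcal/mol.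

Let us look at the two transition states in turn. Each is exo, with the reacting atoms in a ring of six. We also want to talk about how far the bonds have come, and for that we fix our terms: the bond orders are of Wiberg's kind, in the IAO basis, at B3LYP-D3(BJ)/def2-SVP.

The bond to ask about now is C9-O1, on the carbon next to C2. In the optimised structures, C9-O1 at the transition state of the propyl member, 2.12 Å, is longer than that bond at the transition state of the methyl member, 2.08 Å. Then we turn to C5-C3 at the other end of the diene, and to how far each new bond has come. The two members are about the same in the C5-C3 distance, the share of its change in bond order that C5-C3 has made and the share of its change in bond order that C9-O1 has made, all at the transition state.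

Where do these saddle points lie along the path? The transition state is early in both members.

And where does the step end? For the closed rings, the calculation has it that the reaction energy in electronic energy between the separate, relaxed molecules of the two sides at ωB97M-V/def2-TZVP//B3LYP-D3(BJ)/def2-SVP in the gas phase for the methyl member, -34.4 kcal/mol, and that for the propyl member, -35.3 kcal/mol, are about the same.

We come back to the barriers once more, as computed: the barrier in electronic energy above the separated molecules at B3LYP-D3(BJ)/def2-SVP in the gas phase for the propyl member, 11.1 kcal/mol, is lower than that for the methyl member, 14.2 kcal/mol.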